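Here is the step as drawn: `C[C:7](/[CH:3]=[CH:1]/c1ccccc1)=[N+:6]=[N-:4]>>C[C:7]1=[CH:3][C@H:1](c2ccccc2)[N:4]=[N:6]1`. Before any number, what can the drawing alone tell us? C7 carries a methyl group and the diazo unit, with N6 in the middle under a formal positive charge and N4 at the end under a formal negative charge. C7 is joined through C3, which bears one hydrogen, to C1, which bears one hydrogen and a phenyl ring. As drawn, from left to right, this step is a 1,5-electrocyclisation of a vinyldiazo compound to a 3H-pyrazole.

What has to change? One bond forms, C1-N4, and nothing is drawn as breaking. The product holds a five-membered ring with two nitrogen atoms side by side and no formal charges. In the drawing, C3-C7 rises to a double bond, while C1-C3 and C7-N6 each drop to a single bond. That leaves several things to be established. Is there an intermediate on the way? How much of the new bond exists at the saddle point, and do the other bonds keep pace? Does charge pass between the two ends of the chain?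

How far apart are C1 and N4 at the saddle point? The optimised structure has C1-N4 at 2.27 Å at the transition state, to be set beside C1-N4 at 1.49 Å at the product end of the path. A distance leaves open how much bond is present, and that needs a definition: the bond orders are of Wiberg's kind, in the IAO basis and the charges are IAO charges, at B3LYP-D3(BJ)/def2-SVP. The saddle point carries a C1-N4 bond order of 0.38 at the transition state, and C1-N4 has made 34% of its change in bond order. Where does that place it between reactant and product? This is an early transition state. And the intervening chain? The same structure has a C3-C7 bond order of 1.48 at the transition state and a C1-C3 bond order of 1.35. Within the diazo unit it has a C7-N6 bond order of 1.18 and an N6-N4 bond order of 2.12. Does anything interrupt the path between the two ends? The path has a single stage.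

Does N4 pass charge to C1 as they meet? For N4 the calculation has a charge of -0.13 e on N4 at the reactant end of the path and a charge of -0.10 e on N4 at the transition state. At the carbon end stand a charge of -0.17 e on C1 at the reactant end of the path and a charge of -0.18 e on C1 at the transition state.

How high is the climb? The setting, unless another is named: electronic energy, ωB97M-V/def2-TZVP//B3LYP-D3(BJ)/def2-SVP, the gas phase, with a barrier measured from the minimum at the reactant end of the path. The calculation arrives at a barrier that comes to 22.4 kcal/mol in electronic energy above the minimum at the reactant end of the path at ωB97M-V/def2-TZVP//B3LYP-D3(BJ)/def2-SVP in the gas phase. Does a polar continuum alter that height? The barrier, counted from the minimum at the reactant end of the path, moves by 0.5 kcal/mol on the way from the gas phase into the SMD (solvation model based on density) continuum model of acetonitrile, at B3LYP-D3(BJ)/def2-SVP, in electronic energy: the two values count as about the same. And where does the step end? The ring closure comes out with a -13.3 kcal/mol reaction energy in electronic energy between the minima at the two ends of the path at ωB97M-V/def2-TZVP//B3LYP-D3(BJ)/def2-SVP in the gas phase.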